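What the forecaster could see: the structures, the bonds that change, the level, the medium and the question. What it could not see: any number of the calculation.

The step as drawn is `COC(OC)/[N:3]=[CH:4]/[CH:8]=[C:7](/C)[CH3:6]>>COC(OC)[NH:3]/[CH:4]=[CH:8]\[C:7](C)=[CH2:6]`. On the left, N3 is an imine nitrogen that carries the dimethoxymethyl group and is double-bonded to C4. C4 is joined to C8, C8 is double-bonded to C7, and C7 carries a methyl group as well as the methyl carbon C6, which holds H6. On the right, the former H6 sits on N3. So H6 travels from one end of the five-atom chain to the other: the H6-C6 bond breaks and the H6-N3 bond forms. Reading along the chain, C4-N3 drops to a single bond, C8-C4 rises to a double bond, C7-C8 drops to a single bond and C6-C7 rises to a double bond. The step drawn here, read from left to right, is a [1,5] sigmatropic shift of hydrogen from a methyl group, cis to the imine carbon and facing the lone pair of nitrogen, to the nitrogen of a 1-azadiene, giving a dienamine.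

The forecaster reasoned that H6 would have to cross a ring with its carbon-hydrogen bond bent and partly broken. It also reasoned that no catalyst would help. Nitrogen at the receiving end should lower the barrier somewhat, since its lone pair and electronegativity would stabilise the partly transferred hydrogen. The new nitrogen-hydrogen bond should also be strong. The forecaster judged both effects and guessed one number for the barrier. The forecaster reasoned that a near-thermoneutral step with a symmetric-looking geometry should have a central transition state. The forecaster pictured the breaking bond stretched and the forming bond still short of its final length, and it guessed a length for each.

Geometry now, starting on the nitrogen side. The optimised product carries H6-N3 at 1.02 Å at the product end of the path, and the optimised saddle structure carries H6-N3 at 1.32 Å at the transition state. The forecast of 1.32 Å for H6-N3 turned out exactly right, which counts as a hit.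

On the carbon side, the calculation has H6-C6 at 1.10 Å at the reactant end of the path and then H6-C6 at 1.41 Å at the transition state. The forecast of 1.42 Å for H6-C6 turned out 0.01 Å too long, which counts as a hit.

Next question: how far along is everything at the saddle point? The bond orders are of Wiberg's kind, in the IAO basis and the charges are IAO charges, at B3LYP-D3(BJ)/def2-SVP. For the two bonds to the moving hydrogen, the computed structure has a bond order of 0.45 for H6-N3 at the transition state and a bond order of 0.43 for H6-C6. Along the chain it has a bond order of 1.34 for C6-C7 and a bond order of 1.38 for C8-C4. Beside those stand a bond order of 1.42 for C7-C8 and a bond order of 1.49 for C4-N3. H6-N3 stands at 50% of its change in bond order, and H6-C6 stands at 54% of its change in bond order. The two forming and breaking bonds have made 52% of their change in bond order on average, and the calculation adds a synchronicity of 0.96 at the transition state. H6-C6 and H6-N3 are about equally far along at the transition state. The blind forecast that the transition state would be central holds: this is a central transition state. The path has a single stage.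

Charges, for the record. The migrating atom has 0.17 e on H6 at the reactant end of the path and 0.22 e on H6 at the transition state. The carbon it leaves has -0.40 e on C6 at the reactant end of the path and -0.46 e on C6 at the transition state.

Energies come last in these notes. What follows is enthalpy at ωB97M-V/def2-TZVP on geometries from B3LYP-D3(BJ)/def2-SVP in the gas phase, with each barrier counted from the minimum at the reactant end of the path, wherever nothing else is named. The overall step comes out with a reaction energy of 1.9 kcal/mol between the minima at the two ends of the path, in enthalpy at ωB97M-V/def2-TZVP//B3LYP-D3(BJ)/def2-SVP in the gas phase.

One side check comes first. The barrier, counted from the reactant at its lowest located minimum, moves by 0.9 kcal/mol on the way from the gas phase into a conductor-like polarizable continuum model of acetonitrile, at B3LYP-D3(BJ)/def2-SVP, in electronic energy: the two values count as about the same. The barrier, counted from the reactant at its lowest located minimum, moves by 0.0 kcal/mol on the way from the gas phase into the SMD (solvation model based on density) continuum model of toluene, at B3LYP-D3(BJ)/def2-SVP, in electronic energy: the two values count as about the same.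

Now the climb itself. In the calculation, keeping the structures of the saddle point and of the minima on both sides as B3LYP-D3(BJ)/def2-SVP gave them, the barrier in enthalpy above the minimum at the reactant end of the path in the gas phase is 21.6 kcal/mol at B3LYP-D3(BJ)/def2-SVP, 25.5 kcal/mol at B3LYP-D3(BJ)/6-31G(d), 24.4 kcal/mol at M06-2X/6-311+G(d,p), 21.2 kcal/mol at PBE0-D3(BJ)/def2-TZVP and 25.4 kcal/mol at ωB97M-V/def2-TZVP. The blind forecast of 32.0 kcal/mol for the barrier in enthalpy above the minimum at the reactant end of the path at ωB97M-V/def2-TZVP//B3LYP-D3(BJ)/def2-SVP in the gas phase turned out 6.6 kcal/mol too high.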